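Start at the reactant end of the path, before any bond has started to change. The whole reaction, as drawn, is `C[C:3]#[N+:6][CH2-:4].CS[CH:5]=[CH2:7]>>CS[C@@H:5]1[CH2:4][N:6]=[C:3](C)[CH2:7]1`. The step drawn here, read from left to right, is a 1,3-dipolar cycloaddition of a nitrile ylide to an alkene.

Take the left-hand partner the way you take a new reagent off the shelf. `[CH2-:4][N+:6]#[C:3]C` is a chain of four heavy atoms: a methyl group, then C3, then N6, then C4. C3 carries the methyl group and is triple-bonded to N6. N6 bears the formal plus charge. C4 is a methylene end attached to N6, and it bears the formal minus charge.

The other partner, `[CH2:7]=[CH:5]SC`, is methyl vinyl sulfide. C5 and C7 are joined by its double bond. C5 carries one hydrogen and the methylthio group, with sulfur directly on carbon and a methyl group on the sulfur. C7 is a bare methylene end with two hydrogens and no substituent. At this end of the path the drawing has no bond between C3 and C7, and none between C4 and C5.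

Now read across the arrow. Two new bonds are needed, and both run between the partners. C3-C7 forms, joining the carbon that bears the methyl group to the bare methylene end of the alkene. C4-C5 forms, joining the methylene end of the ylide to the carbon that bears sulfur. C7-C5 drops to a single bond. Nothing leaves: the product `CS[C@@H]1CN=C(C)C1` holds every atom of both partners, and neither the methyl group nor the methylthio group moves from its carbon.

The product has a five-membered ring, and its one double bond joins carbon and nitrogen. Going round by labels, the ring runs C5, C4, N6, C3, C7 and back to C5. C3 keeps its methyl group and stands in that double bond. N6 carries no substituent and no formal charge. C4 and C7 are ring methylenes. C5 keeps its hydrogen and its methylthio group, and it is the one stereocentre as drawn.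

The question left for the path is how far the two new bonds have come at its saddle point.

Counted from the complex of the two partners, the energies are electronic, at B3LYP-D3(BJ)/def2-SVP in the gas phase; how far a bond has come is measured by the share made of its change in Wiberg bond order from end to end of the path. 10.8 kcal/mol is the barrier, -65.5 kcal/mol the reaction energy. The saddle point has C3-C7 at 2.34 Å (bond order 0.27) and C4-C5 at 2.52 Å (bond order 0.25). At the saddle point the two forming bonds have come 26% of their way on the mean; its class, 166 steps computed alike, has a median of 23%, with eight of ten from 17% to 27%: this step lies at the upper edge of that span, within a point of its end. Up to a reaction energy of -61.9 kcal/mol, their median, these steps make up the more downhill half, with saddle points at a median of 22%; the other half at 24%: in this class the bonds have come less far at the saddle points of the more downhill steps; this step is of the more downhill half. Its class beside two others computed alike, in the order of their median reaction energies; each gives that median and the median of how far the bonds have come at the saddle points: this step's class, 166 steps: -61.9 kcal/mol, 23%; a retro-Diels-Alder loss of an alkene from a bicyclooctadiene to an arene, 43 steps: -10.3 kcal/mol, 50%; an ester pyrolysis (syn elimination of an acid from a carboxylic or carbonic ester), 54 steps: +9.6 kcal/mol, 53%. Within 6 points of the median of this step's class: there lie eight of ten or more of its steps, and so much a next step of the class has to allow for; less far the more downhill that next step is. For steps of this kind the more reliable ωB97M-V/def2-TZVP puts the reaction energy about 8 kcal/mol lower than B3LYP-D3(BJ)/def2-SVP does, which would make it about -74 kcal/mol for this step. At ωB97M-V/def2-TZVP the median reaction energy for this step's class would be about -70 kcal/mol in place of -61.9 kcal/mol.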